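Note to self, reading the drawing: in `O=[C:6]=[CH2:1].CS[CH:4]=[C:5]=O>>CS[C@H:4]1[C:6](=O)[CH2:1][C:5]1=O`, C4 carries a methylthio group and one hydrogen, C1 carries two hydrogens, and C5 and C6 are the carbonyl carbons of the two partners.

As drawn, from left to right, this step is a [2+2] cycloaddition of two ketenes to a cyclobutane-1,3-dione.

Left side: plain ketene, with its methylene end C1 double-bonded to C6, and the methylthio ketene, with C4 double-bonded to C5. Right side: a single molecule, a four-membered all-carbon ring with two ketone groups across from each other. The new bonds are C1-C5, joining the methylene end of one partner to the carbonyl carbon of the other, and C6-C4, joining the remaining carbonyl carbon to the carbon that bears sulfur. C1-C6 drops to a single bond, and C4-C5 drops to a single bond; no bond is lost outright. Going round once, the ring reads C4, C6, C1, C5, with the methylthio group and one hydrogen on C4 and a methylene at C1.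

All energies are electronic energies in the gas phase; a reaction energy is the difference between the separate, relaxed molecules of the two sides; one set of geometries, optimised at B3LYP-D3(BJ)/def2-SVP, serves both levels.

This step's reaction energy is -19.4 kcal/mol at B3LYP/def2-SVP and -24.6 kcal/mol at B3LYP-D3(BJ)/def2-SVP: a shift of -5.2 kcal/mol.

Within the class, over 52 counted steps, the median shift is -7.3 kcal/mol, with eight of ten between -7.9 kcal/mol and -5.2 kcal/mol; this step, not one of those counted, lies at the upper end of that span.

Given a further step of the class, the class's rule gives its reaction energy at B3LYP-D3(BJ)/def2-SVP as the one at B3LYP/def2-SVP less 7.3 kcal/mol, give or take 2.1 kcal/mol, as far as that span reaches from the median; what the margin covers is the shift's spread among the counted steps, not the error of either level.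

Applied to this step, the rule turns -19.4 kcal/mol into -26.7 kcal/mol (less 7.3 kcal/mol), against -24.6 kcal/mol at B3LYP-D3(BJ)/def2-SVP; 2.1 kcal/mol apart, inside the margin.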